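I start with what the forecaster could see. It had the open chain `[H]/[N:2]=[CH:5]\[CH:9]=[CH:3]\O`, the ring `O[CH:3]1[NH:2][CH:5]=[CH:9]1`, the list of bonds that change, and the method. It had no energy, no distance, no bond order.

I read the structures myself. N2 is doubly bonded to C5. C5 is singly bonded to C9. C9 is doubly bonded to C3, and C3 carries the hydroxyl group. In the product N2 and C3 are joined, so a ring of four atoms closes. C3-N2 forms. C3-C9 drops to a single bond. C5-C9 rises to a double bond. C5-N2 drops to a single bond. No bond breaks.

Now the forecaster's line of thought. The forecaster pictured a thermal ring closure of four electrons in which the two ends twist toward each other. It reasoned that closing so small a ring should be costly and that the twist would destroy the conjugation of the open chain. The forecaster thought the polarization between the hydroxyl-bearing carbon and the imine nitrogen might ease the twist somewhat. The barrier was expected to sit near that of an all-carbon closure of the same kind, trimmed slightly. The forecaster judged that the termini would have to be twisted and close before the energy turns over, so it expected a late transition state. For the new bond the forecaster reasoned from the final length of a carbon-nitrogen single bond, and it expected a clearly stretched separation at the saddle point.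

Then the calculation. I look at geometry before energy. The reacting atoms form a ring of four atoms at the saddle point, and the path runs in one stage. The calculation gives C3-N2 at 2.07 Å at the transition state, and for the closed ring C3-N2 at 1.51 Å at the product end of the path. The saddle point has a single imaginary frequency of 618i cm-1.

How far along are the bonds? A convention is needed: by bond order is meant the Wiberg bond order in the IAO basis, by charge the IAO charge. The calculation gives C3-N2 with a bond order of 0.55 at the transition state, and C3-N2 has made 56% of its change in bond order. Around the ring it gives C3-C9 with a bond order of 1.21, C5-C9 with a bond order of 1.63 and C5-N2 with a bond order of 1.32.

Now the energy question. A second convention: unless something else is named, an energy here is an electronic energy at B3LYP-D3(BJ)/def2-SVP in the gas phase, and a barrier is counted from the minimum at the reactant end of the path. The calculation gives a barrier of 46.8 kcal/mol in electronic energy above the minimum at the reactant end of the path at B3LYP-D3(BJ)/def2-SVP in the gas phase. For the whole step it gives a reaction energy of 21.4 kcal/mol in electronic energy between the minima at the two ends of the path at B3LYP-D3(BJ)/def2-SVP in the gas phase.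

I go through the guesses one at a time. On the distance: the blind forecast of 2.05 Å for C3-N2 at the transition state came out 0.02 Å too short, which counts as a hit. On the height of the climb: the blind forecast of 41.0 kcal/mol for the barrier in electronic energy above the minimum at the reactant end of the path at B3LYP-D3(BJ)/def2-SVP in the gas phase came out 5.8 kcal/mol too low. On the place of the saddle point along the path: the blind forecast that the transition state would be late does not hold: this is a central transition state.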